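Start at the reactant end of the path, and take on trust only what is drawn: `C[N+:3](=[CH2:5])[C-:4](C(F)(F)F)[C:9](C1CCC1)=[O:8]>>C[N:3]1[CH2:5][O:8][C:9](C2CCC2)=[C:4]1C(F)(F)F`. As drawn, from left to right, this step is a ring closure of an acyl azomethine ylide to a 4-oxazoline.

Read the left side atom by atom. N3 bears a methyl group and a formal positive charge, and a double bond joins it to the methylene carbon C5. C4 bears a formal negative charge, the trifluoromethyl group and the acyl carbon C9. C9 holds the cyclobutyl ring and a double bond to O8.

Now the right side. The product holds a five-membered ring, made of one nitrogen, one oxygen and three carbons, and neither formal charge remains.

Compare the two drawings bond by bond. C5-O8 is the one new bond, and it closes the ring. N3-C5 drops to a single bond. C9-O8 drops to a single bond. C4-C9 rises to a double bond. The methyl group, the trifluoromethyl group and the cyclobutyl ring keep their places in the drawing.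

A drawing carries bonds and formal charges alone; distances and energies have to come from the calculation. What follows is electronic energy at B3LYP-D3(BJ)/def2-SVP in the gas phase, with each barrier counted from the minimum at the reactant end of the path, wherever nothing else is named. Bond orders are Wiberg bond orders in the IAO basis. Along the path the bonds change in one stage.

Take the pair that the new bond joins, C5 and O8. How far apart do they stand on the way up, and what has that cost? 24% into the stretch of the path in which the bonds change, the electronic energy at B3LYP-D3(BJ)/def2-SVP in the gas phase stands at 3.1 kcal/mol above the minimum at the reactant end of the path; C5-O8 is 2.26 Å long (bond order 0.22).

Now the saddle point itself, whose place a sceptic wants pinned down. Where does the transition state lie? The transition state is reached at 46% of the stretch of the path in which the bonds change. How far has the bond change come there? Judged by how far the bond change has come at the transition state, 32% (under 40% early, over 60% late), the transition state is early; the per cent of the stretch says where it lies on the way, which is another measure. How high is that saddle point, and what does a second method give? The computed climb comes out as a barrier of 3.9 kcal/mol at B3LYP-D3(BJ)/def2-SVP in the gas phase, in electronic energy, above the minimum at the reactant end of the path, beside a barrier of 1.5 kcal/mol at ωB97M-V/def2-TZVP//B3LYP-D3(BJ)/def2-SVP in the gas phase, in electronic energy, above the minimum at the reactant end of the path.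

Back to C5-O8, the one bond that the drawing has forming. At what point on the path is it half changed? C5-O8 is half changed at 61% of the stretch of the path in which the bonds change. How long is C5-O8 near the close of that stretch, and where does the energy stand? 98% into the stretch of the path in which the bonds change, the electronic energy at B3LYP-D3(BJ)/def2-SVP in the gas phase stands at 7.1 kcal/mol below the minimum at the reactant end of the path; C5-O8 is 1.50 Å long (bond order 0.86).

The path goes on beyond the point at 98% of that stretch: the energy there is still 3.7 kcal/mol above the minimum at the product end of the path. The computed step comes out at a reaction energy of -10.8 kcal/mol at B3LYP-D3(BJ)/def2-SVP in the gas phase, in electronic energy, between the minima at the two ends of the path.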